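Start with the drawing: `O=C1CC[N+:3](=[CH2:4])[N-:1]1.FC(F)(F)[C:8]#[CH:5]>>O=C1CC[N:3]2[CH2:4][C:8](C(F)(F)F)=[CH:5][N:1]12`. The ring partner `O=C1CC[N+:3](=[CH2:4])[N-:1]1` has its negative nitrogen, N1, right beside the carbonyl group and bonded to N3, which carries the positive charge and the methylene end C4. The alkyne `FC(F)(F)[C:8]#[CH:5]` has a bare hydrogen on C5 and the trifluoromethyl group on C8. Swap that group for a 2-pyridyl ring and you have the second alkyne, `c1ccc([C:8]#[CH:5])nc1`. Nothing else changes. Two bonds form, C4-C8 and N1-C5, and the varied group stands right on C8, an atom that gains a bond. In the same step C4-N3 drops to a single bond and C5-C8 drops to a double bond.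

The forecaster reasoned that the three fluorines of the group on C8 would pull the alkyne's empty orbital down sharply and would steady the negative charge building on C8. It reasoned that this group would have no conjugation to lose as the alkyne bends. The forecaster expected the 2-pyridyl ring to lower that orbital as well, but it reasoned that part of the help would be paid back in lost conjugation. It judged the ring's inductive pull to be the weaker one. The forecaster concluded that the trifluoromethyl alkyne should have the lower barrier, and it guessed a size for the gap between the two.

The level is ωB97M-V/def2-TZVP//B3LYP-D3(BJ)/def2-SVP in the gas phase, the energies are given in electronic energy and a barrier is counted from the separated molecules, unless something else is named. On the two barriers, the blind forecast that the trifluoromethyl member would have the lower barrier holds: the barrier in electronic energy above the separated molecules at ωB97M-V/def2-TZVP//B3LYP-D3(BJ)/def2-SVP in the gas phase for the trifluoromethyl member, 3.7 kcal/mol, is lower than that for the 2-pyridyl member, 6.5 kcal/mol. The barrier in electronic energy above the separated molecules at ωB97M-V/def2-TZVP//B3LYP-D3(BJ)/def2-SVP in the gas phase of the 2-pyridyl member lies 2.8 kcal/mol above that of the trifluoromethyl member. The size of the difference: the blind forecast of 3.0 kcal/mol for the gap by which the trifluoromethyl member would lie below the other, both barriers taken in electronic energy above the separated molecules at ωB97M-V/def2-TZVP//B3LYP-D3(BJ)/def2-SVP in the gas phase, came out 0.2 kcal/mol too large, which counts as a hit.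

Now the transition states, one bond at a time. The varied group sits on C8. The bond to ask about next is C4-C8. In the calculation, C4-C8 at the transition state of the trifluoromethyl member, 2.26 Å, is longer than that bond at the transition state of the 2-pyridyl member, 2.22 Å. The bond orders are of Wiberg's kind, in the IAO basis, at B3LYP-D3(BJ)/def2-SVP. The other new bond is N1-C5, and with it comes the overall progress: the two members are about the same in the N1-C5 distance and the mean share of their change in bond order that the two forming bonds have made, all at the transition state. Within the trifluoromethyl member, C4-C8 and N1-C5 are about equally far along at the transition state of the trifluoromethyl member. On the evenness of the two new bonds, the synchronicity at the transition state of the trifluoromethyl member, 0.94, is larger than that at the transition state of the 2-pyridyl member, 0.88. Along the path, the transition state is early in both members.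

The step ends at the products `O=C1CCN2CC(C(F)(F)F)=CN12` and `O=C1CCN2CC(c3ccccn3)=CN12`, and the reaction energy in electronic energy between the separate, relaxed molecules of the two sides at ωB97M-V/def2-TZVP//B3LYP-D3(BJ)/def2-SVP in the gas phase for the 2-pyridyl member, -63.4 kcal/mol, is higher than that for the trifluoromethyl member, -66.4 kcal/mol. Last, the two barriers once more: the barrier in electronic energy above the separated molecules at B3LYP-D3(BJ)/def2-SVP in the gas phase for the trifluoromethyl member, -0.4 kcal/mol, is lower than that for the 2-pyridyl member, 2.0 kcal/mol.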